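`[CH2:5]=[O+:7][O-:3].O=[N+]([O-])/[CH:1]=[CH:2]/C1CC1`

In the alkene partner, C1 carries a nitro group and C2 carries a cyclopropyl ring, and these two groups stand trans across the C1-C2 double bond. The second partner is a chain of three heavy atoms: the methylene carbon C5 is doubly bonded to O7, and O7 is singly bonded to the terminal O3. As drawn, O7 bears a formal positive charge and O3 a formal negative charge, so the chain has no net charge. C5 carries two hydrogens and no other group. The reaction as drawn is `[CH2:5]=[O+:7][O-:3].O=[N+]([O-])/[CH:1]=[CH:2]/C1CC1>>O=[N+]([O-])[C@@H:1]1[CH2:5][O:7][O:3][C@H:2]1C1CC1`. Reading the labels across the arrow, both ends of the chain become attached to the alkene carbons: C5 is bonded to C1, the carbon with the nitro group, and O3 is bonded to C2, the carbon with the cyclopropyl ring. Two new bonds therefore form, C5-C1 and O3-C2, one at each end of the chain. Every atom of both reactants appears in the product, and the oxygen-oxygen bond stays in place. The product as drawn holds a five-membered ring of three carbons and two adjacent oxygens. Going round that ring, the atoms run C1, C5, O7, O3, C2 and back to C1. The formal charges on the chain are gone in the product, while the nitro group and the cyclopropyl ring stand unchanged on neighbouring ring carbons. C1 and C2 are stereocentres in the product, each drawn with a defined configuration. The saddle point that the calculation finds for this step has the endo shape.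

No structure was relaxed in a solvent: each number there rests on single points at the gas-phase geometries and is set against the gas phase; energies are electronic, at B3LYP-D3(BJ)/def2-SVP, the barrier counted from the complex of the two partners; 0.5 kcal/mol or less counts as about the same. For this step the calculation gives a barrier of 0.8 kcal/mol in the gas phase. In the conductor-like model acetonitrile lowers the barrier by 0.4 kcal/mol and toluene lowers it by 0.2 kcal/mol: both count as about the same as in the gas phase. In SMD acetonitrile lowers the barrier by 0.5 kcal/mol and toluene lowers it by 0.2 kcal/mol: both count as about the same as in the gas phase. The conductor-like model and SMD lie within 0.5 kcal/mol of each other in the barrier, for each solvent. The charges are IAO charges. The labelled atoms are the methylene carbon C5, the oxygens O7 and O3 of the three-atom chain, and the alkene carbons C1 and C2; at them C5-C1 and O3-C2 form, while C5-O7 and C1-C2 each drop to a single bond. The labelled atoms bear about as much charge, whatever its sign, at the transition state as at the reactant end of the path. Of every 100 steps computed alike whose labelled atoms bear about as much charge, signs aside, at the transition state, acetonitrile in the conductor-like model lowers the barrier in 51, leaves it about the same in 33 and raises it in 16: this step is one of the 33 with about the same barrier; in SMD acetonitrile leaves this step's barrier about the same.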